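How high is the barrier of this step, and how far does the number differ from level to level?

Let us begin with the ring of atoms in which the bonds change, and for that we need the reaction as drawn: `N#CC[N:6]=[N+:3]=[N-:7].C[C:2](Oc1ccccc1)=[CH2:8]>>C[C@@:2]1(Oc2ccccc2)[N:6](CC#N)[N:3]=[N:7][CH2:8]1`. Walk along the azide: N6 carries the cyanomethyl group, N3 stands in the middle, and N7 is the terminal nitrogen. On the alkene, C2 carries a methyl group and a phenoxy group, and C8 is the methylene end. The new bonds are N6-C2 and N7-C8, and both form in the same step. C2-C8 drops to a single bond, and so does N6-N3. At the saddle point, the reacting atoms N6, N3, N7, C8 and C2 form a ring of five atoms.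

The step drawn here, read from left to right, is a 1,3-dipolar cycloaddition of an azide to an alkene.

The saddle point and the minima on both sides were optimised at B3LYP-D3(BJ)/def2-SVP, in the gas phase. Each of the other levels below is a single point on those geometries. So we have three questions. How high does the saddle point stand above the two separated molecules? What energy lies between the two sides? And what do the other levels give?

Take the geometry's own level to start with. Unless something else is named, barriers are counted from the separated molecules and given in electronic energy, in the gas phase, at B3LYP-D3(BJ)/def2-SVP. The calculation finds a barrier of 10.5 kcal/mol in electronic energy above the separated molecules at B3LYP-D3(BJ)/def2-SVP in the gas phase. Between the two sides it gives a reaction energy that comes to -31.4 kcal/mol in electronic energy between the separate, relaxed molecules of the two sides at B3LYP-D3(BJ)/def2-SVP in the gas phase.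

The next level keeps the functional and changes the basis set. Here we get a barrier of 8.4 kcal/mol in electronic energy above the separated molecules at B3LYP-D3(BJ)/6-31G(d)//B3LYP-D3(BJ)/def2-SVP in the gas phase. Beside it stands a reaction energy that comes to -32.6 kcal/mol in electronic energy between the separate, relaxed molecules of the two sides at B3LYP-D3(BJ)/6-31G(d)//B3LYP-D3(BJ)/def2-SVP in the gas phase. Now compare the two barriers: in electronic energy in the gas phase, the change from B3LYP-D3(BJ)/def2-SVP to B3LYP-D3(BJ)/6-31G(d)//B3LYP-D3(BJ)/def2-SVP lowers the barrier, counted from the separated molecules, by 2.1 kcal/mol.

Now a different functional enters, first with the basis set of the geometry's level. It gives a barrier of 10.8 kcal/mol in electronic energy above the separated molecules at PBE0-D3(BJ)/def2-SVP//B3LYP-D3(BJ)/def2-SVP in the gas phase. For the two sides we read a reaction energy that comes to -38.8 kcal/mol in electronic energy between the separate, relaxed molecules of the two sides at PBE0-D3(BJ)/def2-SVP//B3LYP-D3(BJ)/def2-SVP in the gas phase. In electronic energy in the gas phase, the change from B3LYP-D3(BJ)/def2-SVP to PBE0-D3(BJ)/def2-SVP//B3LYP-D3(BJ)/def2-SVP moves the barrier, counted from the separated molecules, by 0.3 kcal/mol: the two values count as about the same.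

That functional then gets another basis set. The saddle point now comes out with a barrier of 14.5 kcal/mol in electronic energy above the separated molecules at PBE0-D3(BJ)/def2-TZVP//B3LYP-D3(BJ)/def2-SVP in the gas phase. The two sides are separated by a reaction energy that comes to -32.1 kcal/mol in electronic energy between the separate, relaxed molecules of the two sides at PBE0-D3(BJ)/def2-TZVP//B3LYP-D3(BJ)/def2-SVP in the gas phase. In electronic energy in the gas phase, the change from B3LYP-D3(BJ)/def2-SVP to PBE0-D3(BJ)/def2-TZVP//B3LYP-D3(BJ)/def2-SVP raises the barrier, counted from the separated molecules, by 4.0 kcal/mol.

A third functional follows, again with the basis set of the geometry's level. Its result is a barrier of 14.9 kcal/mol in electronic energy above the separated molecules at ωB97X-D/def2-SVP//B3LYP-D3(BJ)/def2-SVP in the gas phase. For the two sides it yields a reaction energy that comes to -38.1 kcal/mol in electronic energy between the separate, relaxed molecules of the two sides at ωB97X-D/def2-SVP//B3LYP-D3(BJ)/def2-SVP in the gas phase. In electronic energy in the gas phase, the change from B3LYP-D3(BJ)/def2-SVP to ωB97X-D/def2-SVP//B3LYP-D3(BJ)/def2-SVP raises the barrier, counted from the separated molecules, by 4.4 kcal/mol.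

The remaining level differs from the geometry's own in both functional and basis set. The calculation arrives at a barrier of 21.1 kcal/mol in electronic energy above the separated molecules at M06-2X/def2-TZVP//B3LYP-D3(BJ)/def2-SVP in the gas phase. Across the whole step it has a reaction energy that comes to -29.5 kcal/mol in electronic energy between the separate, relaxed molecules of the two sides at M06-2X/def2-TZVP//B3LYP-D3(BJ)/def2-SVP in the gas phase. In electronic energy in the gas phase, the change from B3LYP-D3(BJ)/def2-SVP to M06-2X/def2-TZVP//B3LYP-D3(BJ)/def2-SVP raises the barrier, counted from the separated molecules, by 10.6 kcal/mol.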